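Take nothing on trust; start at the reactant end, with what is drawn: `CC(=O)[C:2]#[N+:6][O-:9].Clc1cccc([C:7]#[N:3])c1>>CC(=O)[c:2]1[n:6][o:9][c:7](-c2cccc(Cl)c2)[n:3]1`. Two separate molecules stand on the left, and the labels are the thing to go by. In the first, `CC(=O)[C:2]#[N+:6][O-:9]`, C2 carries the acetyl group and is joined by a triple bond to N6. N6 bears the formal positive charge and is joined to O9, which bears the formal negative charge. In the second, `[N:3]#[C:7]c1cccc(Cl)c1`, C7 is joined by a triple bond to N3 and by a single bond to a benzene ring that also carries a chlorine atom.

The step drawn here, read from left to right, is a 1,3-dipolar cycloaddition of a nitrile oxide to a cyano group.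

On the right stands one molecule, `CC(=O)[c:2]1[n:6][o:9][c:7](-c2cccc(Cl)c2)[n:3]1`, with a five-membered ring. That ring runs from C2 through N6, O9, C7 and N3 back to C2. The acetyl group is still on C2, and the chlorinated benzene ring is still on C7. Two bonds form, C2-N3 and O9-C7. Each joins an atom of one molecule to an atom of the other. C2-N6 and N3-C7 are drawn triple on the left and lie in the ring on the right. The drawing leaves open how the two new bonds share the path and how high the path goes.

Terms first: energies are given in electronic energy at B3LYP-D3(BJ)/def2-SVP in the gas phase and a barrier is counted from the complex of the two partners, unless something else is named. Likewise, bond orders are Wiberg bond orders in the IAO basis.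

How far apart do C2 and N3 stand near the start of the stretch in question, and O9 and C7? In the calculation, at 1% of the stretch of the path in which the bonds change, the electronic energy at B3LYP-D3(BJ)/def2-SVP in the gas phase is 11.6 kcal/mol above the complex of the two partners, with C2-N3 at 2.35 Å (bond order 0.08), O9-C7 at 2.62 Å (0.05).

Where does the transition state lie? The transition state lies at 29% of the stretch of the path in which the bonds change.

How high is it? The calculation finds a barrier of 17.1 kcal/mol in electronic energy above the complex of the two partners at B3LYP-D3(BJ)/def2-SVP in the gas phase. A second level returns a barrier of 19.5 kcal/mol in electronic energy above the complex of the two partners at ωB97M-V/def2-TZVP//B3LYP-D3(BJ)/def2-SVP in the gas phase.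

And how far have the two forming bonds come there, judged by bond order? The two forming bonds have made 22% of their change in bond order at the transition state, on average: by that measure (under 40% early, over 60% late) it is early; where it lies on the way, in per cent of the stretch, is another measure.

Do C2-N3 and O9-C7 change together, or one after the other? Along the path O9-C7 lags behind C2-N3.

Where does each bond pass the midpoint of its change? C2-N3 reaches half of its change at 44% of the stretch of the path in which the bonds change, and O9-C7 reaches half of its change at 68% of that stretch.

Along the path the bonds change in one stage.

What do C2-N3 and O9-C7 look like at the last point of the stretch worth checking? Along the computed path, at 99% of the stretch of the path in which the bonds change, the electronic energy at B3LYP-D3(BJ)/def2-SVP in the gas phase is 34.6 kcal/mol below the complex of the two partners, with C2-N3 at 1.40 Å (bond order 1.20), O9-C7 at 1.44 Å (1.04).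

At 99% of that stretch the path is not yet at its end: the energy there lies 12.2 kcal/mol above the minimum at the product end of the path. The step as drawn has a reaction energy of -46.8 kcal/mol in electronic energy between the minima at the two ends of the path at B3LYP-D3(BJ)/def2-SVP in the gas phase.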